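`C/[N:8]=[CH:4]/[CH:2]=[C:5](/c1ccncc1)[O:9][C:3](C)=O`

Reading the reactant off the drawing: N8 carries a methyl group and is double-bonded to C4, a carbon with one hydrogen. C4 is joined to C2, which also has one hydrogen and a double bond to C5. C5 carries O9 and a pyridine ring, attached at the ring carbon opposite the ring nitrogen. O9 carries C3, the carbonyl carbon of an acetyl group, so C3 bears a methyl group and a carbonyl oxygen. The reaction as drawn is `C/[N:8]=[CH:4]/[CH:2]=[C:5](/c1ccncc1)[O:9][C:3](C)=O>>C[N:8](/[CH:4]=[CH:2]\[C:5](c1ccncc1)=[O:9])[C:3](C)=O`. The step drawn here, read from left to right, is a 1,5-shift of an acyl group from oxygen to nitrogen.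

Note to self: the reactant holds an open chain of five atoms, N8, C4, C2, C5, O9, with the acetyl group on its oxygen end and the methyl group on its nitrogen end. The only ring in the molecule is the six-membered pyridine, and none of the changing bonds lies in it. As drawn, C4 and O9 are cis across the C2-C5 double bond, and the methyl group on N8 is trans to C2 across the N8-C4 double bond.

Bookkeeping: N8-C3 forms and O9-C3 breaks, so C3 keeps its methyl group and its carbonyl oxygen and changes partner from O9 to N8. Along the chain, C4-C2 rises to a double bond and C5-O9 rises to a double bond, while N8-C4 drops to a single bond and C2-C5 drops to a single bond.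

The product is an open-chain amide and ketone: N8 now bears the methyl group, the acetyl group and C4, and O9 is the ketone oxygen on C5. N8 and C5 are cis across the new C4-C2 double bond.

Gas phase, electronic energies, barriers from the reactant at its lowest located minimum; the geometries come from B3LYP-D3(BJ)/def2-SVP. From B3LYP-D3(BJ)/def2-SVP to ωB97M-V/def2-TZVP this step's barrier goes from 7.7 kcal/mol to 10.8 kcal/mol: by +3.1 kcal/mol. In its class, 96 steps computed alike, the same change comes to +2.3 kcal/mol in the median and to between +1.2 kcal/mol and +3.1 kcal/mol in eight of ten: this step lies at the upper edge of that span. A next step of this class computed alike: its barrier at B3LYP-D3(BJ)/def2-SVP plus the class's median, give or take 1.1 kcal/mol, is what to expect at ωB97M-V/def2-TZVP: it held in eight of ten or more of these steps. For this step the sum is 10.0 kcal/mol and the barrier at ωB97M-V/def2-TZVP 10.8 kcal/mol: 0.8 kcal/mol apart, within the allowance; with nothing added the two barriers lie 3.1 kcal/mol apart; this step is itself among the 96 steps counted.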